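The forecaster could see the structures and the bonds that change, and it could see no number of the calculation. The level and the medium were named to it as well. The reaction as drawn runs `C[C@:2]12C(CO)=[CH:10][C@H:8]([N:7]=[N:5]1)[N:4]=[N:9]2>>C[c:2]1c(CO)[cH:10][cH:8][n:7][n:5]1.[N:4]#[N:9]`.

As drawn, from left to right, this step is a retro-Diels-Alder loss of dinitrogen from the bicyclic adduct of an azine and an alkyne.

What do the structures offer? C2 carries the methyl group and is bonded to N5 and N9. C8 carries a hydrogen and is bonded to N7 and N4. The hydroxymethyl group stands on the ring carbon between C2 and C10. C2-N9 breaks and N4-C8 breaks, N4 and N9 leave as dinitrogen, and a ring of six atoms holding N5 and N7 remains.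

Where on the path should the transition state lie? The forecaster judged both products to be very stable. It expected a strongly exergonic step and therefore an early transition state.

What should the barrier be? The forecaster thought the azo bridge would be a weak link. It reasoned that releasing a small gas molecule would help. It expected the forming ring to stabilise the transition state. The forecaster concluded with a figure for the free-energy barrier.

What should the two breaking bonds look like? The forecaster judged them to be inequivalent. It reasoned that C2 as a quaternary bridgehead would tolerate partial positive or radical character better than C8. It thought the hydroxymethyl group next to C2 would donate slightly toward that side. It expected C2-N9 to be the longer of the two at the transition state. It expected both bonds to be only modestly stretched.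

What does the calculated path show for these two bonds? By bond order is meant the Wiberg bond order in the IAO basis, by charge the IAO charge, at B3LYP-D3(BJ)/def2-SVP.

C2-N9 goes from C2-N9 at 1.53 Å at the reactant end of the path to C2-N9 at 1.69 Å at the transition state. The forecast of 2.02 Å for C2-N9 turned out 0.33 Å too long.

The other breaking bond goes from N4-C8 at 1.52 Å at the reactant end of the path to N4-C8 at 1.67 Å at the transition state. The forecast of 1.96 Å for N4-C8 turned out 0.29 Å too long.

How far has the step come at the saddle point? The computed structure pairs C2-N9 with a bond order of 0.70 with N4-C8 with a bond order of 0.72. C2-N9 has made 23% of its change in bond order, and N4-C8 has made 22% of its change in bond order. The two breaking bonds have made 22% of their change in bond order on average. The blind forecast that the transition state would be early holds: the transition state is early.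

What of the bridge and the ring at that point? Across the bridge the calculation shows N9-N4 with a bond order of 2.20 at the transition state, and in the ring it shows N7-N5 with a bond order of 1.83.

How high is the climb, and what lies at the far end? The level is ωB97M-V/def2-TZVP//B3LYP-D3(BJ)/def2-SVP in the gas phase, the energies are given in free energy (harmonic, 1 atm) and a barrier is counted from the reactant at its lowest located minimum, unless something else is named. Between the two ends of the step stands a -74.7 kcal/mol reaction energy in free energy (harmonic, 1 atm) between the separate, relaxed molecules of the two sides at ωB97M-V/def2-TZVP//B3LYP-D3(BJ)/def2-SVP in the gas phase. The path runs in one stage. The climb comes out as a barrier of 1.5 kcal/mol in free energy (harmonic, 1 atm) above the reactant at its lowest located minimum at ωB97M-V/def2-TZVP//B3LYP-D3(BJ)/def2-SVP in the gas phase. The blind forecast of 18.0 kcal/mol for the barrier in free energy (harmonic, 1 atm) above the reactant at its lowest located minimum at ωB97M-V/def2-TZVP//B3LYP-D3(BJ)/def2-SVP in the gas phase turned out 16.5 kcal/mol too high.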